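Look at the reactant `C[C:6](=[C:4]=O)[C@H:8](N)[C@H:9](C)O` and the product `C/[C:6]([C:4](=O)[C@H:9](C)O)=[CH:8]/N` side by side, and begin where the forecaster began. The forecaster pictured a shift of a carbon group from one end of a three-carbon unit to the other. What does anyone read off the drawings? C9 bears a methyl group and a hydroxyl group. In the reactant it is bonded to C8, the carbon with the amino group. In the product it is bonded to C4, the carbon with the double bond to oxygen. So C9-C8 breaks and C9-C4 forms. Between these lies C6 with its methyl group: C4-C6 drops to a single bond, and C6-C8 rises to a double bond. The four reacting atoms C9, C8, C6 and C4 make up a four-membered ring at the transition state.

How did the forecast go on from there? The forecaster reasoned that the product would be the more stabilised arrangement, so the transition state should not be late. It pictured C9 bridging C8 and C4 and partly bonded to both. With so even a bridge it expected a central transition state. The forming bond should, it thought, be a little longer than the breaking one.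

And the barrier? The forecaster judged that a thermal shift of this kind, with carbon as the migrating atom, would be costly in geometry and in orbital terms. It expected positive character to build at C8 and negative character toward the oxygen on C4. The amino group's lone pair should then help at the one end, the forecaster argued, and the oxygen should take up charge at the other. That push and pull, it reasoned, would temper the barrier.

Now to the calculation, and you will want the geometry before anything else. What does the saddle point look like? The calculation gives lengths of 2.32 Å for C9-C8 and 2.18 Å for C9-C4 at the transition state. So the guess that the forming bond would be a little longer than the breaking one does not hold. For what follows you need one definition: by bond order is meant the Wiberg bond order in the IAO basis, by charge the IAO charge, at B3LYP-D3(BJ)/def2-SVP on the data set's geometries. The calculation gives C9-C8 with a bond order of 0.29 at the transition state and C9-C4 with a bond order of 0.36. On the share of its change that each shows: C9-C8 stands at 70% of its change in bond order, and C9-C4 stands at 39% of its change in bond order. On the average of the two: the two forming and breaking bonds have made 54% of their change in bond order on average. The two bonds through C6 come out as C4-C6 with a bond order of 1.50 and C6-C8 with a bond order of 1.11. What of the charges that the forecast spoke about? The calculation puts 0.12 e on C8, 0.36 e on C4 and -0.07 e on C9.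

Next the energies, and a convention comes before them: unless something else is named, an energy here is an electronic energy at B3LYP-D3/TZVP in the gas phase, and a barrier is counted from the reactant as the data set optimised it on its own. The saddle point and the energies, at B3LYP-D3/TZVP, come from the RGD1 data set, which assigned the saddle point to this reaction with a trained classifier and reports no path followed from it at a DFT level; ours, on the data set's geometries, are the bond orders and charges, at B3LYP-D3(BJ)/def2-SVP. The data set lists this step in the opposite direction: the side told here as the reactant is the one that it lists as the product, and the barrier told here is counted from the data set's own energies of the saddle point and of that side. How high is the climb? The calculation gives a 56.3 kcal/mol barrier in electronic energy at B3LYP-D3/TZVP in the gas phase (above the reactant as the data set optimised it on its own). Between the two sides it gives a reaction energy in electronic energy at B3LYP-D3/TZVP in the gas phase (between the molecules of the two sides, each as the data set optimised it on its own) that comes to -18.6 kcal/mol. For the way back it gives a 74.9 kcal/mol reverse barrier in electronic energy at B3LYP-D3/TZVP in the gas phase (above the product as the data set optimised it on its own).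

Now go through the items one by one with me. On the breaking bond: the blind forecast of 2.02 Å for C9-C8 at the transition state was 0.30 Å too short. On the forming bond: the forecast of 2.15 Å for C9-C4 was 0.03 Å too short, which counts as a hit. On the position of the transition state: the blind forecast that the transition state would be central holds: the transition state is central. On the barrier: the blind forecast of 33.0 kcal/mol for the barrier in electronic energy at B3LYP-D3/TZVP in the gas phase (above the reactant as the data set optimised it on its own) was 23.3 kcal/mol too low.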